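`CS[CH:2]=[C:4]=O.CCO[CH:7]=[CH2:3]`

Which bonds among C2, C3, C4 and C7 have to be made, and which have to give way, in `CS[CH:2]=[C:4]=O.CCO[CH:7]=[CH2:3]>>CCO[C@@H:7]1[C:4](=O)[C@@H:2](SC)[CH2:3]1`?

As drawn, from left to right, this step is a [2+2] cycloaddition of a ketene with an alkene to a cyclobutanone.

Two bonds form: C2-C3 joins the outer ketene carbon to the methylene end of the alkene, and C4-C7 joins the central ketene carbon to the other alkene carbon. C2-C4 drops to a single bond, and C7-C3 drops to a single bond. As drawn, no bond breaks outright.

What are the two molecules on the left? The ketene is a chain of C2, C4 and an oxygen, linked by two double bonds, and C2 carries one hydrogen and a methylthio group bound through sulfur. The alkene is ethyl vinyl ether: C7 carries one hydrogen and an ethoxy group bound through its oxygen, and C3 is a terminal methylene.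

What stands on the right? There is one molecule, a cyclobutanone, with a ring of four carbons. C4 is its carbonyl carbon, with C2 and C7 as ring neighbours, and C3 links C2 to C7. C2 and C7 are stereocentres, each drawn with a defined configuration, one bearing the methylthio group and the other the ethoxy group.

One set of geometries, optimised at B3LYP-D3(BJ)/def2-SVP, serves both levels; reaction energies are differences between the separate, relaxed molecules of the two sides; electronic energies in the gas phase are used throughout.

For this step the calculation gives a reaction energy of -16.9 kcal/mol at B3LYP/def2-SVP and of -22.7 kcal/mol at B3LYP-D3(BJ)/def2-SVP; that is a shift of -5.8 kcal/mol.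

In this class, with 85 steps counted, the shift has its median at -6.2 kcal/mol; -7.5 kcal/mol to -5.0 kcal/mol holds eight of ten; this step is among those counted and lies inside that span.

On a further step of the class, the reaction energy at B3LYP-D3(BJ)/def2-SVP is estimated as the one at B3LYP/def2-SVP less 6.2 kcal/mol, with a margin of 1.3 kcal/mol, that span's farthest reach from its median; such a margin covers the move from one level to the other and says nothing of the error left at the second.

On this step: -16.9 kcal/mol less 6.2 kcal/mol gives -23.1 kcal/mol, against -22.7 kcal/mol at B3LYP-D3(BJ)/def2-SVP, a gap of 0.4 kcal/mol, inside the margin.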